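The first thought on seeing the structures goes to the five-membered ring of the reactant, a ketone whose ring also holds a carbon-carbon double bond: `C[C:3]1=[C:6](C2CCCC2)[CH2:9][C:7](=[O:5])[CH2:1]1>>C[C:3]([C:6](C1CCCC1)=[CH2:9])=[CH2:1].[C-:7]#[O+:5]`. As drawn, from left to right, this step is a cheletropic loss of carbon monoxide from a cyclic ketone to a diene. In the drawing, C7 carries the oxygen O5 and is bonded to the two methylene carbons C1 and C9. The ring double bond joins C3 and C6; C3 bears a methyl group and C6 bears a cyclopentyl group. C9-C7 and C1-C7 break, so C7 and O5 leave as carbon monoxide. C7-O5 rises to the triple bond drawn for that product. C9-C6 rises to a double bond, C3-C1 rises to a double bond and C6-C3 drops to a single bond. The diene that remains is built from C1, C3, C6 and C9, with the two substituents on its internal carbons. Three questions stand open in the drawing: how high the barrier lies, how long the two breaking bonds become and where along the path the transition state stands.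

The forecaster reasoned that neither the methyl group nor the cyclopentyl group could strongly stabilise charge or radical character at the breaking bonds. The forecaster expected a barrier a bit below that of the unsubstituted parent because the product diene would be more substituted and the group on C6 would slightly loosen the adjacent bond. The forecaster pictured both C9-C7 and C1-C7 stretched past a normal single bond but short of full separation. The forecaster expected a mild asymmetry between them. C9-C7 next to the cyclopentyl-bearing C6 should stretch a little further than C1-C7 next to the methyl-bearing C3. The forecaster judged the step to be endothermic in electronic energy. The forecaster pictured the two bonds as partly broken and the diene conjugation as partly developed, and it concluded that the transition state should be central.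

How far do the two ring bonds stretch? The path opens with C9-C7 measuring 1.53 Å at the reactant end of the path and C1-C7 measuring 1.53 Å. The optimised saddle structure then has C9-C7 measuring 2.09 Å at the transition state; the forecast of 2.22 Å for C9-C7 was 0.13 Å too long, which counts as a hit. Across C7, the same structure has C1-C7 measuring 2.13 Å. The forecast of 2.17 Å for C1-C7 was 0.04 Å too long, which counts as a hit.

What happens to the bonding around the ring is the next question. By bond order is meant the Wiberg bond order in the IAO basis, by charge the IAO charge, at B3LYP-D3(BJ)/def2-SVP. The two bonds to C7 carry a C9-C7 bond order of 0.42 at the transition state and a C1-C7 bond order of 0.40. The four-carbon chain of the diene carries a C9-C6 bond order of 1.40, a C3-C1 bond order of 1.41 and a C6-C3 bond order of 1.35. The carbon-oxygen link has a C7-O5 bond order of 2.23. Charge on the carbonyl carbon runs from a charge of 0.40 e on C7 at the reactant end of the path to a charge of 0.20 e on C7 at the transition state. Its neighbour C9 goes from a charge of -0.31 e on C9 at the reactant end of the path to a charge of -0.27 e on C9 at the transition state, and its neighbour C1 goes from a charge of -0.31 e on C1 at the reactant end of the path to a charge of -0.28 e on C1 at the transition state. The path has a single stage, and along the path C1-C7 and C9-C7 change together. In terms of progress, C9-C7 stands at 57% of its change in bond order at the transition state, and C1-C7 stands at 59% of its change in bond order. The two breaking bonds have made 58% of their change in bond order on average. As for the position of the saddle point on the path, the blind forecast that the transition state would be central holds: this is a central transition state.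

That leaves the energies of the step. The level is B3LYP-D3(BJ)/def2-TZVP//B3LYP-D3(BJ)/def2-SVP in the gas phase and the energies are given in electronic energy, unless something else is named; a barrier is counted from the minimum at the reactant end of the path. Between the two ends of the path the calculation places a reaction energy in electronic energy between the minima at the two ends of the path at B3LYP-D3(BJ)/def2-TZVP//B3LYP-D3(BJ)/def2-SVP in the gas phase that comes to 25.6 kcal/mol. How does a surrounding medium act on the climb? Going from the gas phase to a conductor-like polarizable continuum model of toluene at B3LYP-D3(BJ)/def2-SVP, in electronic energy, raises the barrier, counted from the reactant at its lowest located minimum, by 1.2 kcal/mol. Going from the gas phase to a conductor-like polarizable continuum model of acetonitrile at B3LYP-D3(BJ)/def2-SVP, in electronic energy, raises the barrier, counted from the reactant at its lowest located minimum, by 2.2 kcal/mol. The height of the barrier itself remains. With the saddle point and the minima on both sides kept as optimised at B3LYP-D3(BJ)/def2-SVP, the barrier in electronic energy above the minimum at the reactant end of the path in the gas phase comes to 56.4 kcal/mol at B3LYP-D3(BJ)/def2-SVP, 56.1 kcal/mol at M06-2X/6-311+G(d,p), 58.7 kcal/mol at ωB97M-V/def2-TZVP, 61.6 kcal/mol at ωB97X-D/6-311+G(d,p) and 53.2 kcal/mol at B3LYP-D3(BJ)/def2-TZVP. The blind forecast of 48.0 kcal/mol for the barrier in electronic energy above the minimum at the reactant end of the path at B3LYP-D3(BJ)/def2-TZVP//B3LYP-D3(BJ)/def2-SVP in the gas phase was 5.2 kcal/mol too low.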